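We begin at the board with the ring of five reacting atoms at the saddle point, and we write out the step that forms it: `C[Si](C)(C)[N:3]=[N+:5]=[N-:6].C[C:7]#[C:1]c1ccco1>>C[Si](C)(C)[n:3]1[n:5][n:6][c:7](C)[c:1]1-c1ccco1`. On the left, N3, N5 and N6 make up the azide chain, and N3 carries the trimethylsilyl group. In the other molecule, C1 and C7 are joined by the triple bond; C7 carries a methyl group and C1 carries the furan ring. On the right, N3 is bonded to C1 and N6 is bonded to C7. Two bonds form, N3-C1 and N6-C7, and each end of the azide chain finds its partner.

The step drawn here, read from left to right, is a 1,3-dipolar cycloaddition of an azide to an alkyne.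

We locate the saddle point and the minima on both sides by optimisation at B3LYP-D3(BJ)/def2-SVP, and every other level we use today is a single point on those geometries. So two questions stand on the board. How high is the barrier at each level? And what does each level give for the reaction energy?

For our starting values, the level is B3LYP-D3(BJ)/def2-SVP in the gas phase, the energies are given in electronic energy and a barrier is counted from the separated molecules, unless something else is named. The calculation arrives at a barrier of 15.5 kcal/mol at B3LYP-D3(BJ)/def2-SVP in the gas phase, in electronic energy, above the separated molecules. For the step as a whole, we note a -66.6 kcal/mol reaction energy at B3LYP-D3(BJ)/def2-SVP in the gas phase, in electronic energy, between the separate, relaxed molecules of the two sides.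

Now we leave the structures untouched and turn to the energies alone. We take the basis set next. On those same geometries we arrive at a barrier of 14.7 kcal/mol at B3LYP-D3(BJ)/6-31G(d)//B3LYP-D3(BJ)/def2-SVP in the gas phase, in electronic energy, above the separated molecules. Beside it we write a -68.0 kcal/mol reaction energy at B3LYP-D3(BJ)/6-31G(d)//B3LYP-D3(BJ)/def2-SVP in the gas phase, in electronic energy, between the separate, relaxed molecules of the two sides. In electronic energy in the gas phase, the change from B3LYP-D3(BJ)/def2-SVP to B3LYP-D3(BJ)/6-31G(d)//B3LYP-D3(BJ)/def2-SVP moves the barrier, counted from the separated molecules, by 0.8 kcal/mol: the two values count as about the same.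

We keep that basis set and change the functional. Here the calculation has a barrier of 19.5 kcal/mol at M06-2X/6-31G(d)//B3LYP-D3(BJ)/def2-SVP in the gas phase, in electronic energy, above the separated molecules. The entry for the whole step is a -71.6 kcal/mol reaction energy at M06-2X/6-31G(d)//B3LYP-D3(BJ)/def2-SVP in the gas phase, in electronic energy, between the separate, relaxed molecules of the two sides. In electronic energy in the gas phase, the change from B3LYP-D3(BJ)/def2-SVP to M06-2X/6-31G(d)//B3LYP-D3(BJ)/def2-SVP raises the barrier, counted from the separated molecules, by 4.0 kcal/mol.

One level remains on our list, and it differs in both functional and basis set. On the same geometries we come to a barrier of 19.7 kcal/mol at PBE0-D3(BJ)/def2-TZVP//B3LYP-D3(BJ)/def2-SVP in the gas phase, in electronic energy, above the separated molecules. For the step as a whole, we add a -67.2 kcal/mol reaction energy at PBE0-D3(BJ)/def2-TZVP//B3LYP-D3(BJ)/def2-SVP in the gas phase, in electronic energy, between the separate, relaxed molecules of the two sides. In electronic energy in the gas phase, the change from B3LYP-D3(BJ)/def2-SVP to PBE0-D3(BJ)/def2-TZVP//B3LYP-D3(BJ)/def2-SVP raises the barrier, counted from the separated molecules, by 4.2 kcal/mol.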